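A: Three bonds are at stake in `CC(=O)CC[C:1](C)([CH3:4])[Se@@:5](C)=[O:6]>>CC(=O)CC[C:1](C)=[CH2:4].C[Se:5][OH:6]`: H4-O6 forms, and H4-C4 and C1-Se5 break.

B: Where do those atoms sit in the reactant?

A: C1 carries a methyl group, the chain with the ketone, Se5 and C4. C4 is a second methyl carbon on C1, and H4 is one of its hydrogens. Se5 carries O6 and its own methyl group. With H4 gone from C4 and Se5 gone from C1, C4-C1 rises to a double bond, while Se5-O6 drops to a single bond. In the second product the atoms run from the methyl group through Se5 and O6 to H4. The ketone chain stays as drawn.

B: As drawn, from left to right, this step is a selenoxide syn elimination.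

A: The saddle point and the minima on both sides were optimised at B3LYP-D3(BJ)/def2-SVP. Every other level is a single point on those geometries. There are four levels in all, each of two functionals with each of two basis sets.

B: Then two things are open. How high is the barrier at the level of the geometries, and what number does each of the other levels give?

A: A word on the energies comes ahead of any number: unless the sentence names something else, read every energy as electronic energy at B3LYP-D3(BJ)/def2-SVP in the gas phase and every barrier as measured from the reactant at its lowest located minimum. For this step the calculation finds a barrier of 19.2 kcal/mol at B3LYP-D3(BJ)/def2-SVP in the gas phase, in electronic energy, above the reactant at its lowest located minimum.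

B: And with the same functional in the other basis set, B3LYP-D3(BJ)/def2-TZVP?

A: That single point gives a barrier of 21.9 kcal/mol at B3LYP-D3(BJ)/def2-TZVP//B3LYP-D3(BJ)/def2-SVP in the gas phase, in electronic energy, above the reactant at its lowest located minimum.

B: Now the second functional, starting from ωB97X-D/def2-SVP.

A: Here the step has a barrier of 25.0 kcal/mol at ωB97X-D/def2-SVP//B3LYP-D3(BJ)/def2-SVP in the gas phase, in electronic energy, above the reactant at its lowest located minimum. The last of the four levels, ωB97X-D/def2-TZVP, brings a barrier of 27.9 kcal/mol at ωB97X-D/def2-TZVP//B3LYP-D3(BJ)/def2-SVP in the gas phase, in electronic energy, above the reactant at its lowest located minimum.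

B: What about the two sides of the reaction, the ketone with its new double bond and the selenium product against the reactant?

A: Taken in the same order of levels, the calculation has a 7.5 kcal/mol reaction energy at B3LYP-D3(BJ)/def2-SVP in the gas phase, in electronic energy, between the separate, relaxed molecules of the two sides. Next comes a 5.3 kcal/mol reaction energy at B3LYP-D3(BJ)/def2-TZVP//B3LYP-D3(BJ)/def2-SVP in the gas phase, in electronic energy, between the separate, relaxed molecules of the two sides. The second functional gives a 5.7 kcal/mol reaction energy at ωB97X-D/def2-SVP//B3LYP-D3(BJ)/def2-SVP in the gas phase, in electronic energy, between the separate, relaxed molecules of the two sides. The last entry is a 5.0 kcal/mol reaction energy at ωB97X-D/def2-TZVP//B3LYP-D3(BJ)/def2-SVP in the gas phase, in electronic energy, between the separate, relaxed molecules of the two sides.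

B: Back to the barrier. How far does each single point stand from the level of the geometries, taking the second basis set of the first functional to begin with?

A: Set against B3LYP-D3(BJ)/def2-SVP, B3LYP-D3(BJ)/def2-TZVP//B3LYP-D3(BJ)/def2-SVP raises the barrier, counted from the reactant at its lowest located minimum, by 2.7 kcal/mol; both barriers are in electronic energy in the gas phase.

B: And the two levels of the second functional, in the same order?

A: Set against B3LYP-D3(BJ)/def2-SVP, ωB97X-D/def2-SVP//B3LYP-D3(BJ)/def2-SVP raises the barrier, counted from the reactant at its lowest located minimum, by 5.8 kcal/mol; both barriers are in electronic energy in the gas phase. For the remaining level, set against B3LYP-D3(BJ)/def2-SVP, ωB97X-D/def2-TZVP//B3LYP-D3(BJ)/def2-SVP raises the barrier, counted from the reactant at its lowest located minimum, by 8.7 kcal/mol; both barriers are in electronic energy in the gas phase.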